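What the forecaster had before it in this case was short: the two structures, the bonds that change, the method and the medium. Of the calculation's numbers it saw none. The reaction as drawn is `N#CC[N:4]=[N+:1]=[N-:8].CC(=O)c1ccc([C:7]#[CH:3])cc1>>CC(=O)c1ccc(-[c:7]2[n:4](CC#N)[n:1][n:8][cH:3]2)cc1`. As drawn, from left to right, this step is a 1,3-dipolar cycloaddition of an azide to an alkyne. Partner A is `N#CC[N:4]=[N+:1]=[N-:8]`, which bears N1, N4 and N8, and partner B is `[CH:3]#[C:7]c1ccc(C(C)=O)cc1`, which bears C3 and C7.

In the drawing, N4 carries the cyanomethyl group and C7 carries the benzene ring with its acetyl group. C3 is the terminal alkyne carbon with its hydrogen, and N8 is the terminal azide nitrogen. Two bonds form, N4-C7 and N8-C3. The drawn product holds a five-membered ring of three nitrogens and two carbons, with the two substituents on neighbouring ring positions.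

The forecaster reasoned that the cyanomethyl group and the acetylphenyl group would each pull electron density. It concluded that neither partner would be strongly activated toward the other, and that the step would be sluggish. The forecaster judged the orientation slightly unfavourable, and it expected the meeting of C7 with the substituted N4 to add somewhat to the barrier.

The forecaster expected the two forming bonds to be unequal at the transition state. It reasoned that a bond between the two terminal atoms should form more readily and be the shorter. N4-C7 should be the longer, because the aryl conjugation should make C7 less willing to bend. The forecaster inferred that both forming distances would stay well beyond their final ring values, and that the azide and the triple bond would have bent only partly. It judged that a barrier of the size it had in mind would make the transition state central.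

The calculation now takes up these points in turn, beginning with the height of the step. Unless the sentence names something else, read every energy as electronic energy at ωB97M-V/def2-TZVP on geometries from B3LYP-D3(BJ)/def2-SVP in the gas phase and every barrier as measured from the separated molecules. The first figure for the climb is an 11.3 kcal/mol barrier at B3LYP-D3(BJ)/def2-SVP in the gas phase, in electronic energy, above the separated molecules. Beside it stands a 17.2 kcal/mol barrier at ωB97M-V/def2-TZVP//B3LYP-D3(BJ)/def2-SVP in the gas phase, in electronic energy, above the separated molecules. The blind forecast of 26.0 kcal/mol for the barrier in electronic energy above the separated molecules at ωB97M-V/def2-TZVP//B3LYP-D3(BJ)/def2-SVP in the gas phase turned out 8.8 kcal/mol too high. Over the step as a whole the calculation arrives at a -73.2 kcal/mol reaction energy at ωB97M-V/def2-TZVP//B3LYP-D3(BJ)/def2-SVP in the gas phase, in electronic energy, between the separate, relaxed molecules of the two sides.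

The two partners at the saddle point can be read next. The electronic distortion energy of partner A at B3LYP-D3(BJ)/def2-SVP in the gas phase, 19.8 kcal/mol, is larger than that of partner B, 7.3 kcal/mol. Set beside these is an electronic interaction energy of -15.7 kcal/mol between the two distorted partners at the transition state at B3LYP-D3(BJ)/def2-SVP in the gas phase. The frontier orbitals of the separate partners are the following item. The gap from the HOMO of partner B to the LUMO of partner A at B3LYP-D3(BJ)/def2-SVP, 5.3 eV, is smaller than the gap from the HOMO of partner A to the LUMO of partner B at B3LYP-D3(BJ)/def2-SVP, 5.8 eV.

Now the geometry. Along the path the bonds change in one stage. At the saddle point the optimised structure has an N8-C3 distance of 2.11 Å at the transition state, and the forecast of 2.15 Å for N8-C3 turned out 0.04 Å too long, which counts as a hit. The other forming bond shows an N4-C7 distance of 2.25 Å. The forecast of 2.30 Å for N4-C7 turned out 0.05 Å too long, which counts as a hit. For scale, the path ends with an N4-C7 distance of 1.37 Å at the product end of the path and an N8-C3 distance of 1.36 Å.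

The same question can be put in bond orders. Charges are IAO charges and bond orders are Wiberg bond orders in the IAO basis, at B3LYP-D3(BJ)/def2-SVP. The saddle point carries N4-C7 with a bond order of 0.23 at the transition state and N8-C3 with a bond order of 0.34. Within the azide and the alkyne stand N1-N8 with a bond order of 2.13 and C7-C3 with a bond order of 2.49. Counted from end to end of the path, N4-C7 has made 19% of its change in bond order, and N8-C3 has made 25% of its change in bond order. The two forming bonds have made 22% of their change in bond order on average. As to where the saddle point lies along the path, the blind forecast that the transition state would be central does not hold: the saddle point is early.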